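Before any number, what does the drawing hold? `c1ccccc1CC1CC[N:4](CC1)CC(C(c1ccc([N+]([O-])=O)cc1)=O)=C.[CH3:8][Br:5]>>C=C(C[N@+:4]1([CH3:8])CC[C@@H](Cc2ccccc2)CC1)C(=O)c1ccc([N+](=O)[O-])cc1.[Br-:5]` On the left, N4 carries three carbons: two in its ring and a methylene group. That methylene group is joined to an alkene carbon, and the same alkene carbon bears a ketone whose other side is a benzene ring with a nitro group. C8 carries three hydrogens and Br5, and nothing else. On the right, N4 carries four carbons and a formal positive charge, and Br5 stands alone as bromide. So N4-C8 forms and C8-Br5 breaks. What happens here is a displacement of halide from an alkyl halide by a tertiary amine.

A sceptic asks next what "the barrier" of this step refers to. Which kind of energy is meant, and counted from what? How high is it then?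

Throughout, barriers count from the isolated molecules, in gas-phase electronic energy, except where stated. The coordinates and energies rest on OrbMol v2, a neural network potential. The step has a 23.1 kcal/mol barrier above the isolated molecules, in electronic energy. One starting conformer underlies the barrier.

Does that number carry any vibrations of the molecules, and what becomes of it when they are counted? Low modes are treated after Grimme: each vibration's entropy lies between that of a harmonic oscillator and that of a free rotor, closer to the rotor the softer the vibration, while zero-point energy and enthalpy stay harmonic. Free energy (low modes treated after Grimme, 1 atm and 298 K) instead of electronic energy raises the barrier from the separate molecules by 14.8 kcal/mol. The step then has a 37.9 kcal/mol barrier above the isolated molecules, in free energy.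

One question remains: from where is the count made once the two partners sit together in a shared minimum? The calculation reports a 30.5 kcal/mol barrier above the partners' complex, in electronic energy. From the complex of both partners the electronic barrier is 7.4 kcal/mol higher than from the separate molecules. And with the vibrations counted, over that same zero? The step then shows a 33.0 kcal/mol barrier above the two partners' complex, in free energy. The potential imitates ωB97M-V in def2-TZVPD.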